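I read the drawing before anything else. The azide is `CC[N:5]=[N+:6]=[N-:4]`: N5 carries the ethyl group, N6 sits in the middle, and N4 is the terminal nitrogen. One alkyne is `C[C:8]#[C:9]c1ccccn1`. The other is `C[C:8]#[C:9]C(F)F`. In both, C8 carries a methyl group. C9 carries the group that varies: a 2-pyridyl ring in one member, a difluoromethyl group in the other. Now the whole reaction of the 2-pyridyl member: `CC[N:5]=[N+:6]=[N-:4].C[C:8]#[C:9]c1ccccn1>>CC[n:5]1[n:6][n:4][c:9](-c2ccccn2)[c:8]1C`. Two bonds form, N5-C8 and N4-C9. The change therefore stands directly on an atom that gets a new bond, and that atom is C9.

The forecaster reasoned that the group on C9 would mostly decide the barrier. It thought that the 2-pyridyl ring would spread the charge developing at C9 into the ring. The forecaster argued that conjugation would also make the alkyne easier to bend. It expected the ring to lower the alkyne's empty orbital as well. The difluoromethyl group was thought to withdraw electrons only inductively through its saturated carbon. It would offer no conjugation to the forming bond. The forecaster concluded that conjugation would outweigh the inductive effect and that the 2-pyridyl member would have the lower barrier by a definite gap.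

The level is ωB97M-V/def2-TZVP//B3LYP-D3(BJ)/def2-SVP in the gas phase and the energies are given in electronic energy, unless something else is named; a barrier is counted from the complex of the two partners. Concerning the ordering of the two barriers, the blind forecast that the 2-pyridyl member would have the lower barrier does not hold: the barrier in electronic energy above the complex of the two partners at ωB97M-V/def2-TZVP//B3LYP-D3(BJ)/def2-SVP in the gas phase for the difluoromethyl member, 23.4 kcal/mol, is lower than that for the 2-pyridyl member, 25.9 kcal/mol. The blind forecast of 2.5 kcal/mol for the gap by which the 2-pyridyl member would lie below the other, both barriers taken in electronic energy above the complex of the two partners at ωB97M-V/def2-TZVP//B3LYP-D3(BJ)/def2-SVP in the gas phase, came out 5.0 kcal/mol too large. I set the two barriers side by side: the barrier in electronic energy above the complex of the two partners at ωB97M-V/def2-TZVP//B3LYP-D3(BJ)/def2-SVP in the gas phase of the 2-pyridyl member lies 2.5 kcal/mol above that of the difluoromethyl member.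

Next I look inside each transition state. C9 is where the group changed. The bond to ask about is N4-C9, and its partner is N5-C8. The bond orders are of Wiberg's kind, in the IAO basis, at B3LYP-D3(BJ)/def2-SVP. With the 2-pyridyl ring on C9, N4-C9 and N5-C8 are about equally far along at the transition state of the 2-pyridyl member. With the difluoromethyl group on C9, N4-C9 and N5-C8 are about equally far along at the transition state of the difluoromethyl member. Where on the path do they sit? The transition state is early in both members. Now the progress of the bonds, member against member. The two members are about the same in the mean share of their change in bond order that the two forming bonds have made, the share of its change in bond order that N5-C8 has made, the share of its change in bond order that N4-C9 has made and the synchronicity, all at the transition state.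

Where does the step end? The products are `CCn1nnc(-c2ccccn2)c1C` and `CCn1nnc(C(F)F)c1C`. The reaction energy in electronic energy between the minima at the two ends of the path at ωB97M-V/def2-TZVP//B3LYP-D3(BJ)/def2-SVP in the gas phase for the difluoromethyl member, -73.6 kcal/mol, and that for the 2-pyridyl member, -73.8 kcal/mol, are about the same.

One more look at the barriers remains. I read a 22.2 kcal/mol barrier in electronic energy above the complex of the two partners at B3LYP-D3(BJ)/def2-SVP in the gas phase for the 2-pyridyl member. Beside it I set a 20.8 kcal/mol barrier in electronic energy above the complex of the two partners at B3LYP-D3(BJ)/def2-SVP in the gas phase for the difluoromethyl member.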